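`[H]/N=[C:3](C)\[C:9](O)=[C:6](\C)[O:8]C`

A methyl group and the methoxy oxygen O8 sit on C6, a hydroxyl group sits on C9, and a methyl group and an imine nitrogen sit on C3, in the step `[H]/N=[C:3](C)\[C:9](O)=[C:6](\C)[O:8]C>>[H]/N=[C:3](/C)[O:8]C.C[C:6]#[C:9]O`. The steps classed with this one are steps that start from one molecule, taken from a public data set and computed anew; they share one pattern of bonds with it: a carbon-oxygen bond forms, a carbon-carbon bond breaks, a carbon-oxygen bond breaks and a carbon-carbon double bond becomes a triple bond. Of a structure only the changing bonds, and which of them have an atom in common, decide on membership; 10 non-hydrogen atoms is the largest member's size.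

What is the reactant? It is one open-chain molecule, `[H]/N=[C:3](C)\[C:9](O)=[C:6](\C)[O:8]C`. C3 is bonded to C9, C9 to C6 by a double bond, and C6 to O8. The imine nitrogen on C3 bears one hydrogen, and O8 bears a methyl group. C3 and O8 stand three bonds apart as drawn.

Which bonds change? C9-C3 breaks, C6-O8 breaks, C3-O8 forms, and C9-C6 rises to a triple bond.

What do the reacting atoms make at the saddle point? There C3, C9, C6 and O8 form a ring of four atoms.

What is new in the products? Two molecules stand where there was one: `[H]/N=[C:3](/C)[O:8]C`, in which C3 now bears O8 beside its methyl group and the imine nitrogen, and `C[C:6]#[C:9]O`, in which a triple bond joins C6, with its methyl group, to C9, with its hydroxyl group.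

On geometries from B3LYP-D3(BJ)/def2-SVP throughout: electronic energies in the gas phase, with barriers from the minimum at the reactant end of the path. Between B3LYP/def2-SVP and B3LYP-D3(BJ)/def2-SVP this step's barrier moves by -1.0 kcal/mol: from 86.7 kcal/mol to 85.7 kcal/mol. The 87 steps of its class computed alike show +0.1 kcal/mol in the median for that change, eight of ten between -0.6 kcal/mol and +0.7 kcal/mol: this step lies under the lower end of that span. In the median the class hardly moves, by +0.1 kcal/mol: what matters is the allowance; take the barrier at B3LYP/def2-SVP of a next step computed alike and add the median of its class; the barrier at B3LYP-D3(BJ)/def2-SVP should lie within 0.7 kcal/mol of that: in the class itself that held for eight of ten or more of the steps. Taken as it is, this step's barrier at B3LYP/def2-SVP misses the one at B3LYP-D3(BJ)/def2-SVP by 1.0 kcal/mol; adding the median gives 86.8 kcal/mol and leaves 1.1 kcal/mol: outside the allowance; for this one step adding the median widens the miss. This step is one of the 87 steps counted.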